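Start with what the drawings alone allow. In `CC(C)[C:1]#[N+:6][O-:7]` the carbon C1 carries an isopropyl group and is drawn with a triple bond to N6, which bears a formal positive charge; O7, at the end of the chain, bears the negative one. In `C/[CH:2]=[CH:5]/[N+](=O)[O-]` the alkene carbon C2 holds a methyl group, and its neighbour C5 holds the nitro group. The product `CC(C)[C:1]1=[N:6][O:7][C@H:5]([N+](=O)[O-])[C@H:2]1C` is a ring of five atoms as drawn: C1, C2, C5, O7 and N6.

Which bonds have to change to get there? C1-C2 forms and O7-C5 forms. C1-N6 drops to a double bond, and C2-C5 drops to a single bond. So the methyl-bearing carbon ends up next to the isopropyl-bearing carbon, and the nitro-bearing carbon ends up on oxygen.

The drawings say nothing further, and three things remain open. Where on the path does the transition state lie? How high is it? Do the two new bonds close together, or one after the other?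

None of this can be discussed until it is clear what the quantities mean. For the bonds, the bond orders are of Wiberg's kind, in the IAO basis. For the energies, unless something else is named, an energy here is an electronic energy at B3LYP-D3(BJ)/def2-SVP in the gas phase, and a barrier is counted from the complex of the two partners.

Now walk the path from the reactant end, watching the two gaps that must close. How wide are they at the start of the stretch, and what has been paid in energy there? In the calculation, at 1% of the stretch of the path in which the bonds change the electronic energy at B3LYP-D3(BJ)/def2-SVP in the gas phase is 11.4 kcal/mol above the complex of the two partners, with C1-C2 at 2.53 Å (bond order 0.06), O7-C5 at 2.63 Å (0.04).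

The next thing to know is where the top is. On this path the transition state lies at 35% of the stretch of the path in which the bonds change. What do the two gaps look like at that place? The optimised saddle point answers: at 35% of the stretch of the path in which the bonds change the electronic energy at B3LYP-D3(BJ)/def2-SVP in the gas phase is 18.4 kcal/mol above the complex of the two partners, with C1-C2 at 2.09 Å (bond order 0.36), O7-C5 at 2.32 Å (0.21). In terms of the bond changes themselves, judged by how far the bond changes have come, the transition state is early.

The height of that top is the second question. The geometry's own method yields a barrier of 18.4 kcal/mol in electronic energy above the complex of the two partners at B3LYP-D3(BJ)/def2-SVP in the gas phase. How far can one number from one method be trusted? A second energy on the same geometry comes out as a barrier of 20.8 kcal/mol in electronic energy above the complex of the two partners at ωB97M-V/def2-TZVP//B3LYP-D3(BJ)/def2-SVP in the gas phase.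

There remains the question of sequence, which asks for more than a single place on the path. For the carbon-carbon bond, C1-C2 reaches half of its change at 43% of the stretch of the path in which the bonds change; for the carbon-oxygen bond, O7-C5 reaches half of its change at 62% of that stretch. Followed over the whole stretch, along the path O7-C5 lags behind C1-C2. Does a separate second event hide in this? By the computed bond orders, along the path the bonds change in one stage.

Last, look at the product end, where both contacts are to be judged as ring bonds and the energy against the starting complex: at 97% of the stretch of the path in which the bonds change the electronic energy at B3LYP-D3(BJ)/def2-SVP in the gas phase is 22.2 kcal/mol below the complex of the two partners, with C1-C2 at 1.55 Å (bond order 0.95), O7-C5 at 1.57 Å (0.88).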